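Start with what the drawings show. The sulfine `CC(C)/[CH:1]=[S+:6]/[O-:9]` has an isopropyl group on C1, and C1 is joined to S6, which bears O9. The partner `C[C:4](C)=[CH:3]C=O` is an alkene whose C4 carries two methyl groups and whose C3 carries a hydrogen and a formyl group. In `C[C:4](C)=[CH:3]OC(F)(F)F` the formyl group on C3 gives way to a trifluoromethoxy group, and nothing else is changed. The group that varies sits directly on C3, an atom that gains a bond in C1-C3, and one atom away from C4, the end of the other new bond, O9-C4. C3-C4 drops to a single bond and C1-S6 drops to a single bond. The product holds a five-membered ring of C1, S6, O9, C4 and C3.

From these structures the forecaster reasoned that the formyl group would lower the unoccupied orbital of the alkene. It thought this would favour interaction with the sulfine carbon, and it expected the formyl group to take up negative character building at C3. The forecaster judged the trifluoromethoxy group to offer weak lone-pair donation and no effective lowering of that orbital. It concluded that this group would be a deactivating, awkward substituent for this step. The forecaster expected the formyl member to have the lower barrier, and it guessed a figure for the gap between the two.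

For the numbers, energies are given in electronic energy at ωB97M-V/def2-TZVP//B3LYP-D3(BJ)/def2-SVP in the gas phase, unless something else is named, and a barrier is counted from the separated molecules. On the order of the two members, the blind forecast that the formyl member would have the lower barrier holds: the barrier in electronic energy above the separated molecules at ωB97M-V/def2-TZVP//B3LYP-D3(BJ)/def2-SVP in the gas phase for the formyl member, 13.3 kcal/mol, is lower than that for the trifluoromethoxy member, 17.8 kcal/mol. In the calculation, the barrier in electronic energy above the separated molecules at ωB97M-V/def2-TZVP//B3LYP-D3(BJ)/def2-SVP in the gas phase of the trifluoromethoxy member lies 4.5 kcal/mol above that of the formyl member. The blind forecast of 3.0 kcal/mol for the gap by which the formyl member would lie below the other, both barriers taken in electronic energy above the separated molecules at ωB97M-V/def2-TZVP//B3LYP-D3(BJ)/def2-SVP in the gas phase, came out 1.5 kcal/mol too small, which counts as a hit. Beside that, the barrier in electronic energy above the separated molecules at B3LYP-D3(BJ)/def2-SVP in the gas phase for the trifluoromethoxy member, 6.6 kcal/mol, is higher than that for the formyl member, 3.0 kcal/mol.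

Now to the two transition states, one member beside the other. By bond order is meant the Wiberg bond order in the IAO basis, at B3LYP-D3(BJ)/def2-SVP. The transition state is early in both members. The varied group stands on C3. The bond to ask about next is C1-C3. At that bond, the share of its change in bond order that C1-C3 has made at the transition state of the trifluoromethoxy member, 40%, is larger than that at the transition state of the formyl member, 33%. The other forming bond ends on C4, the neighbour of C3, and its oxygen comes from the sulfine. There, the share of its change in bond order that O9-C4 has made at the transition state of the formyl member, 41%, is larger than that at the transition state of the trifluoromethoxy member, 29%. Taking the two bonds as a pair, the two members are about the same in the mean share of their change in bond order that the two forming bonds have made and the synchronicity, all at the transition state. Where the step ends, the reaction energy in electronic energy between the separate, relaxed molecules of the two sides at ωB97M-V/def2-TZVP//B3LYP-D3(BJ)/def2-SVP in the gas phase for the formyl member, -34.8 kcal/mol, is higher than that for the trifluoromethoxy member, -36.7 kcal/mol.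

Which of these shares goes along with the barrier in this pair?

In this pair the lower barrier in electronic energy above the separated molecules at ωB97M-V/def2-TZVP//B3LYP-D3(BJ)/def2-SVP in the gas phase goes with the larger share of its change in bond order that O9-C4 has made at the transition state.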